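Which bonds change when the sulfide and the peracid of `COc1ccccc1[S:4]C.C[C:7](=[O:9])[O:6][OH:5]>>COc1ccccc1[S@:4](C)=[O:5].C[C:7]([OH:9])=[O:6]` react, and how high is the barrier of that step?

Two bonds have to be made, S4-O5 and H5-O9, and two have to be broken, O5-H5 and O5-O6. The step drawn here, read from left to right, is an oxidation of a sulfide or thiophene at sulfur by a peracid.

Let us take the two molecules in turn. The sulfide `COc1ccccc1[S:4]C` is a benzene ring with two substituents on neighbouring ring carbons: a methoxy group and the sulfur atom S4. As drawn, S4 carries two groups, that ring and a methyl group, and it bears no oxygen yet. The peracid `C[C:7](=[O:9])[O:6][OH:5]` is peracetic acid. Its carbon C7 bears a methyl group, a double bond to O9 and a single bond to O6. From O6 the chain runs on to O5, and O5 bears the hydrogen H5.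

Now follow the atoms. O5 is the atom that passes from the peracid to sulfur: S4-O5 forms and O5-O6 breaks. H5 stays behind on the peracid's side and changes its oxygen: O5-H5 breaks and H5-O9 forms. The two carbon-oxygen bonds at C7 change as well: C7-O9 drops to a single bond, and O6-C7 rises to a double bond. The methoxy group, the benzene ring and both methyl groups keep all their bonds. What is new on the product side is the oxygen on sulfur, in `COc1ccccc1[S@:4](C)=[O:5]`, drawn with a defined configuration at S4, and the hydroxy group of acetic acid `C[C:7]([OH:9])=[O:6]`, which is O9 with the former H5.

Electronic energies in the gas phase, barriers from the separated molecules; both levels on geometries from B3LYP-D3(BJ)/def2-SVP. The barrier of this step: 2.6 kcal/mol at B3LYP-D3(BJ)/def2-SVP; 3.3 kcal/mol at B3LYP-D3(BJ)/def2-TZVP; the move, +0.7 kcal/mol. Its class, 68 steps computed alike, has a median of +0.6 kcal/mol for that change, with eight of ten from -0.5 kcal/mol to +2.1 kcal/mol: this step lies inside that span. The barrier at B3LYP-D3(BJ)/def2-SVP with the class's median added came within 1.5 kcal/mol of the barrier at B3LYP-D3(BJ)/def2-TZVP in eight of ten or more of these steps: allow for as much on a next step of the class. For this step the sum is 3.2 kcal/mol and the barrier at B3LYP-D3(BJ)/def2-TZVP 3.3 kcal/mol: 0.1 kcal/mol apart, within the allowance; taken as it is, the barrier at B3LYP-D3(BJ)/def2-SVP misses that at B3LYP-D3(BJ)/def2-TZVP by 0.7 kcal/mol; this step is one of the 68 steps counted.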